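Let us begin at the board with what is drawn. On the left we have the azide `C=CC[N:8]=[N+:1]=[N-:9]` and beside it the alkyne `c1cc(C[C:7]#[CH:4])co1`. The azide carries its allyl group on N8, N1 stands in the middle of the chain, and the terminal nitrogen N9 carries no group at all. On the alkyne, C7 bears a methylene link to the furan ring, while C4 bears a hydrogen and nothing else.

These two molecules can meet in two orientations, and each orientation makes two new bonds. Here is one of them: `C=CC[N:8]=[N+:1]=[N-:9].c1cc(C[C:7]#[CH:4])co1>>C=CC[n:8]1[n:1][n:9][cH:4][c:7]1Cc1ccoc1`. The new bonds are N8-C7 and N9-C4, and the product `C=CCn1nncc1Cc1ccoc1` has its furylmethyl group on the ring atom next to the allyl-bearing nitrogen. We call this the substituted carbon at substituted nitrogen path. Here is the other: `C=CC[N:8]=[N+:1]=[N-:9].c1cc(C[C:7]#[CH:4])co1>>C=CC[n:8]1[n:1][n:9][c:7](Cc2ccoc2)[cH:4]1`. Its new bonds are N8-C4 and N9-C7, and its product is `C=CC[n:8]1[cH:4][c:7](Cc2ccoc2)[n:9][n:1]1`. We call this the substituted carbon at terminal nitrogen path. Both products hold a five-membered ring, with N1 in the middle of the three nitrogens.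

What might one look for from the drawings alone? The forecaster reasoned that N8 would be the nucleophilic end of the azide and N9 the electrophilic end. It reasoned that the alkyl group on C7 would push electron density toward C4. The forecaster argued, mistakenly, that pairing N8 with C4 and N9 with C7 would match these complementary ends; on its own premises, that pairing joins like with like, the nucleophilic N8 with the electron-rich C4. It argued that the same pairing would keep the allyl group away from the furylmethyl group. The forecaster expected that the two barriers would lie close together. The forecaster expected that the substituted carbon at terminal nitrogen path would have the lower barrier.

The setting, unless another is named: electronic energy, ωB97M-V/def2-TZVP//B3LYP-D3(BJ)/def2-SVP, the gas phase, with a barrier measured from the separated molecules. On the two barriers, the blind forecast that the substituted carbon at terminal nitrogen path would have the lower barrier does not hold: the barrier in electronic energy above the separated molecules at ωB97M-V/def2-TZVP//B3LYP-D3(BJ)/def2-SVP in the gas phase on the substituted carbon at substituted nitrogen path, 17.7 kcal/mol, is lower than that on the substituted carbon at terminal nitrogen path, 19.4 kcal/mol. The blind forecast of 1.3 kcal/mol for the gap by which the substituted carbon at terminal nitrogen path would lie below the other, both barriers taken in electronic energy above the separated molecules at ωB97M-V/def2-TZVP//B3LYP-D3(BJ)/def2-SVP in the gas phase, came out 3.0 kcal/mol too large.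

Now let us walk to the saddle points, where the reacting atoms form a ring of five atoms. In the optimised structures, N9-C4 at the transition state of the substituted carbon at substituted nitrogen path, 2.14 Å, is shorter than N8-C7, 2.21 Å. Turning to the other orientation, N8-C4 at the transition state of the substituted carbon at terminal nitrogen path, 2.19 Å, and N9-C7, 2.20 Å, are about the same.

Next we ask how far each forming bond has come. By bond order is meant the Wiberg bond order in the IAO basis, at B3LYP-D3(BJ)/def2-SVP. N8-C7 stands at 20% of its change in bond order at the transition state of the substituted carbon at substituted nitrogen path, and N9-C4 stands at 24% of its change in bond order. N9-C4 and N8-C7 are about equally far along at the transition state of the substituted carbon at substituted nitrogen path. On the other path, N8-C4 stands at 22% of its change in bond order at the transition state of the substituted carbon at terminal nitrogen path, and N9-C7 stands at 21% of its change in bond order. N8-C4 and N9-C7 are about equally far along at the transition state of the substituted carbon at terminal nitrogen path. For the position along the path, the transition state is early in both paths.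

Now we set the two paths against each other. The substituted carbon at substituted nitrogen path is favoured over the substituted carbon at terminal nitrogen path, of the paths computed. In the computed numbers, the barrier in electronic energy above the separated molecules at ωB97M-V/def2-TZVP//B3LYP-D3(BJ)/def2-SVP in the gas phase of the substituted carbon at substituted nitrogen path lies 1.7 kcal/mol below that of the substituted carbon at terminal nitrogen path.

What about the two products? The reaction energy in electronic energy between the separate, relaxed molecules of the two sides at ωB97M-V/def2-TZVP//B3LYP-D3(BJ)/def2-SVP in the gas phase on the substituted carbon at terminal nitrogen path, -76.5 kcal/mol, and that on the substituted carbon at substituted nitrogen path, -77.3 kcal/mol, are about the same.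

Finally, the barrier in electronic energy above the separated molecules at B3LYP-D3(BJ)/def2-SVP in the gas phase on the substituted carbon at substituted nitrogen path, 10.9 kcal/mol, is lower than that on the substituted carbon at terminal nitrogen path, 13.3 kcal/mol.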